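`CO[B:8](OC)[C:4](C)(C)[C:5](C#N)=[O:7]`

B8-O7 has to form and B8-C4 has to break in the reaction `CO[B:8](OC)[C:4](C)(C)[C:5](C#N)=[O:7]>>CO[B:8](OC)[O:7][C:5](C#N)=[C:4](C)C`. As drawn, from left to right, this step is a 1,3-shift of boron from carbon to oxygen in an alpha-boryl ketone. The reactant is a ketone whose carbonyl carbon C5 carries O7 through a double bond, a cyano group and C4. C4 bears two methyl groups and the boron atom B8, and it has four neighbours. B8 bears two methoxy groups, which gives it two oxygen neighbours and one carbon neighbour, and O7 has C5 as its one neighbour. The product holds no carbonyl group. Its boron atom B8 has three oxygen neighbours: the oxygen atoms of the two methoxy groups and O7. O7 has two neighbours, B8 and C5, and links the boron atom to the carbon skeleton. C5 bears O7 and the cyano group, and C4 bears the two methyl groups and has three neighbours. C5-O7 drops to a single bond. C4-C5 rises to a double bond, whose one end carries oxygen and the cyano group and whose other end carries two methyl groups. One molecule gives one molecule, and the two sides are isomers. The two levels differ in how the energy is computed, not in the structures: the geometries are those of B3LYP-D3(BJ)/def2-SVP; all energies are electronic energies in the gas phase; each reaction energy is taken between the reactant and the product, each at its lowest located minimum. For this step the calculation gives a reaction energy of -27.1 kcal/mol at M06-2X/def2-TZVP and of -23.5 kcal/mol at ωB97M-V/def2-TZVP; the shift is +3.6 kcal/mol. For this class (88 counted steps), shifts run from +2.5 kcal/mol to +3.7 kcal/mol in eight cases of ten, with a median of +3.2 kcal/mol; this step is among those counted and lies inside that span. Given a further step of the class, add 3.2 kcal/mol to its reaction energy at M06-2X/def2-TZVP to estimate the one at ωB97M-V/def2-TZVP, with a margin of 0.7 kcal/mol (how far that span reaches from its median); that margin is on the change of level alone. Applied to this step, the rule turns -27.1 kcal/mol into -23.9 kcal/mol (plus 3.2 kcal/mol), where ωB97M-V/def2-TZVP gives -23.5 kcal/mol; the two values lie 0.4 kcal/mol apart, inside the margin; if the 3.2 kcal/mol is left out, the gap comes to 3.6 kcal/mol.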